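Question: in the step `Fc1c(F)c(F)c([C:4]2=[CH:3][CH:1]=[CH:7]C[CH2:9]2)c(F)c1F>>Fc1c(F)c(F)c([C:4]2=[CH:9]C[CH2:7][CH:1]=[CH:3]2)c(F)c1F`, which bonds change between the named atoms, and how high is its barrier? As drawn, from left to right, this step is a [1,5]-sigmatropic hydrogen shift. The bond to be made is H9-C7, and the bond to be broken is H9-C9. The reactant is a six-membered carbocycle with two double bonds joined by a single bond: C4-C3 and C1-C7 are the double bonds, and C3-C1 is the single bond between them. The ring closes through two saturated carbons, C9 and an unlabelled methylene carbon that stands between C9 and C7. C9 is itself a methylene carbon, bonded to C4 and bearing H9 and a second hydrogen. C7 is one end of the diene and bears one hydrogen. C4, the other end, bears no hydrogen; it carries a pentafluorophenyl ring, a benzene ring with fluorine on each of its other five carbons. C3 and C1 each bear one hydrogen and no substituent. H9 leaves C9 and arrives at C7, and these two carbons are the ends of the five-carbon chain C9, C4, C3, C1, C7. Along that chain, C9-C4 rises to a double bond, C4-C3 drops to a single bond, C3-C1 rises to a double bond, and C1-C7 drops to a single bond. In the product, C7 is a methylene carbon bearing the former H9 and its original hydrogen, C9 bears one hydrogen, and C4, still holding the pentafluorophenyl ring, is an inner carbon of the diene C9, C4, C3, C1. Geometries from B3LYP-D3(BJ)/def2-SVP; on them electronic energies in the gas phase, barriers from the reactant at its lowest located minimum. At B3LYP-D3(BJ)/def2-SVP this step's barrier is 44.3 kcal/mol, at B3LYP-D3(BJ)/def2-TZVP 45.0 kcal/mol: a move by +0.7 kcal/mol. The 502 steps of its class computed alike show +1.4 kcal/mol in the median for that change, eight of ten between +0.7 kcal/mol and +1.9 kcal/mol: this step lies at the lower edge of that span. The barrier at B3LYP-D3(BJ)/def2-SVP with the class's median added came within 0.7 kcal/mol of the barrier at B3LYP-D3(BJ)/def2-TZVP in eight of ten or more of these steps: allow for as much on a next step of the class. Tried on this step: 45.7 kcal/mol expected, 45.0 kcal/mol found at B3LYP-D3(BJ)/def2-TZVP: off by 0.7 kcal/mol, inside the allowance.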